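`C/[N:3]=[C:5](\CC#N)[O:4][C:9](C)=O`

A methyl group sits on N3, a cyanomethyl group on C5, and a methyl group and a carbonyl oxygen on C9 in the drawn reaction: `C/[N:3]=[C:5](\CC#N)[O:4][C:9](C)=O>>C[N:3]([C:5](CC#N)=[O:4])[C:9](C)=O`. As drawn, from left to right, this step is a Mumm rearrangement.

What is the molecule on the left? It is an open chain in which N3 is double-bonded to C5. C5 also carries O4 by a single bond, and O4 is single-bonded to C9, the carbonyl carbon of an acetyl group. The cyano group stands at the end of the methylene arm on C5.

What is the molecule on the right? It is an imide. N3 is single-bonded to its methyl group, to C5 and to C9, and each of C5 and C9 is a carbonyl carbon. O4 is the carbonyl oxygen of C5, which bears the cyanomethyl group; C9 belongs to the acetyl group.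

Which bonds are new on the right, and which are gone? N3-C9 forms, and O4-C9 breaks. C9 passes from O4 to N3.

What becomes of the bonds at C5? C5-O4 rises to a double bond, and C5-N3 drops to a single bond. The two molecules are isomers.

Each reaction energy is taken between the reactant and the product, each at its lowest located minimum; electronic energies in the gas phase are used throughout; one set of geometries, optimised at B3LYP-D3(BJ)/def2-SVP, serves both levels. From B3LYP-D3(BJ)/def2-SVP to ωB97M-V/def2-TZVP this step's reaction energy goes from -18.9 kcal/mol to -16.3 kcal/mol: a shift of +2.6 kcal/mol. Over 147 counted steps of this class, the same change of level shifts the reaction energy by +2.3 kcal/mol in the median, by +1.5 kcal/mol to +3.1 kcal/mol in eight of ten; among those counted, this step lies inside that span. With a further step of this class in hand, add 2.3 kcal/mol to the value at B3LYP-D3(BJ)/def2-SVP, and the result estimates that step's reaction energy at ωB97M-V/def2-TZVP, allowing 0.8 kcal/mol, as far as that span reaches from the median; such a margin covers the move from one level to the other and says nothing of the error left at the second. For this step the rule yields -18.9 kcal/mol plus 2.3 kcal/mol, that is -16.6 kcal/mol, where ωB97M-V/def2-TZVP gives -16.3 kcal/mol; the two values lie 0.3 kcal/mol apart, inside the margin.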